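What has to happen to the bonds in `CC[C:8](C)=[N+:4]=[N-:6].C[C:9]#[C:5]C=O>>CC[C@:8]1(C)[N:4]=[N:6][C:9](C)=[C:5]1C=O`?

As drawn, from left to right, this step is a 1,3-dipolar cycloaddition of a diazo compound to an alkyne.

Two new bonds have to be made: C8-C5 and N6-C9. C8 is the carbon end of the diazo compound and N6 is its terminal nitrogen, while C5 and C9 are the two carbons of the triple bond in the alkyne. No pair of atoms bonded on the left stands unbonded on the right. C8-N4 drops to a single bond, and C5-C9 drops to a double bond.

The left side holds two separate molecules. The diazo compound carries a methyl group and an ethyl group on C8, and it is drawn with a formal positive charge on N4 and a formal negative charge on N6. The alkyne carries a methyl group on C9 and a formyl group on C5.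

The right side holds one molecule, built on a five-membered ring of two nitrogens and three carbons. It is drawn with no formal charge on any atom. In this product C8 is a stereocentre, drawn as one of its two mirror-image forms; neither reactant has a stereocentre as drawn.

Throughout this class two molecules become one; the level is B3LYP-D3(BJ)/def2-SVP in the gas phase, for geometries and harmonic frequencies too; both reaction energies are differences between the separate, relaxed molecules of the two sides, product side less reactant side; free energies are for ideal gases at 298.15 K, each species at 1 atm. In electronic energy the reaction energy is -61.6 kcal/mol, in free energy -41.4 kcal/mol: this step's correction comes to +20.2 kcal/mol. By itself the entropy term is +17.1 kcal/mol: of two molecules' translation and rotation only one molecule's is left in the product; zero-point energy and thermal enthalpy make up the other +3.1 kcal/mol of the correction. For the 22,021 computed steps of whatever class in which two molecules become one, the largest with 28 non-hydrogen atoms, +18.1 kcal/mol is the median correction, and from +16.1 kcal/mol to +19.7 kcal/mol lie four in five; for a similar step of a class not counted here: add 18.1 kcal/mol to its electronic reaction energy; margin 2.0 kcal/mol. That count is mostly of cycloadditions, though, and a whole class of any kind can lie outside its margin, often at about 15 kcal/mol. For the 479 steps counted in this class alone the correction has a median of +17.6 kcal/mol and spans +15.8 kcal/mol to +19.3 kcal/mol in four cases of five; the step told here stands over that range. The class's rule gives a further step's reaction energy in free energy as its electronic reaction energy plus 17.6 kcal/mol, give or take 1.8 kcal/mol, that range's farthest reach from its median; neither margin says how accurate a reaction energy is at this level: each measures the spread of the correction. For this step the coarser estimate is -43.5 kcal/mol, the computed value -41.4 kcal/mol: 2.1 kcal/mol away, outside the coarser rule's margin of 2.0 kcal/mol. Worked with the class's median, -61.6 kcal/mol plus 17.6 kcal/mol comes to -44.0 kcal/mol, 2.6 kcal/mol from the computed -41.4 kcal/mol, outside the class's margin of 1.8 kcal/mol; on this step the rule by the count of molecules is the closer of the two.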